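The forecaster thought at once of a four-centre fragmentation, in which the hydroxyl oxygen would swing onto the aldehyde carbon. The molecule in question is `C[C:5](C)([OH:3])[C:2](C)(C)[CH:7]=O`, and what comes out of it is the alkene `C[C:5](C)=[C:2](C)C` and the acid `O=[CH:7][OH:3]`. As drawn, C5 carries two methyl groups and the hydroxyl oxygen O3. Its neighbour C2 carries two methyl groups and the aldehyde carbon C7. Between the reactant and the products C7-O3 forms, C2-C7 breaks and C5-O3 breaks, and C5-C2 rises to a double bond. The hydrogen on O3 stays on O3 on both sides.

The forecaster reasoned that no hydrogen is handed over, so that no roomier ring could ease the geometry. It pictured the four reacting atoms forced into a tight ring, with the oxygen expected to approach the carbonyl carbon at an acute angle while two single bonds stretch. The forecaster argued that a thermally forbidden four-centre rearrangement of this kind should be costly. It thought that the four methyl groups on the alkene and a comfortable leaving fragment would not be enough to change that. On the lengths, the forecaster reasoned that the swing of the oxygen would do much of the work. The new bond from oxygen to the aldehyde carbon was expected to be partly made, and the carbon-carbon bond was expected to be stretched without being torn apart outright. Weighing partial bond making against partial bond breaking, the forecaster judged that the transition state would be central.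

The energies are electronic energies at B3LYP-D3/TZVP in the gas phase, each side as the set optimised it, each molecule on its own: the energies and the saddle point come from the RGD1 data set, which assigned the saddle point to this reaction with a trained classifier and reports no path followed from it at a DFT level. Ours are the bond orders (Wiberg, IAO basis) and the IAO charges, at B3LYP-D3(BJ)/def2-SVP on the set's geometries.

The four reacting atoms O3, C5, C2 and C7 form a ring of four atoms at the saddle point. The new bond comes up for inspection at once, and the optimised structure has C7-O3 measuring 1.62 Å at the transition state. On that distance, the forecast of 1.90 Å for C7-O3 was 0.28 Å too long. Its bond order can be set beside the length: the calculation finds C7-O3 with a bond order of 0.66.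

Next is the carbon-carbon bond that ties the aldehyde carbon to the rest of the skeleton. In the same structure one reads C2-C7 measuring 1.74 Å, along with C2-C7 with a bond order of 0.65. The forecast of 2.02 Å for C2-C7 was 0.28 Å too long.

The third bond is the one from C5 to the oxygen. The saddle point shows C5-O3 measuring 2.08 Å, and the bond order of C5-O3 at the transition state, 0.26, is smaller than that of C2-C7, 0.65. The bond that becomes the alkene appears as C5-C2 with a bond order of 1.16 at the transition state.

How far has each bond come in terms of its own change? For the two bonds at the aldehyde carbon, C7-O3 stands at 58% of its change in bond order, and C2-C7 stands at 32% of its change in bond order. For the remaining one, C5-O3 stands at 72% of its change in bond order. On average the three forming and breaking bonds stand at 54% of their change in bond order. As to where the saddle point stands between the two sides, the blind forecast that the transition state would be central holds: the saddle point is central.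

Now the energies. Splitting the reactant into alkene and acid comes with a reaction energy of 7.0 kcal/mol. For the back reaction the computed figure is a 42.2 kcal/mol reverse barrier above the separate products. In the forward direction the climb comes out as a 49.1 kcal/mol barrier above the reactant. Against this number, the blind forecast of 56.0 kcal/mol for the barrier was 6.9 kcal/mol too high.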